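Begin with what has to change, and take nothing on trust. In `C=[C:1](C)[CH2:9][N:8](C)[CH:6]=O` the bond C1-C6 forms, while C9-C1 breaks and N8-C6 breaks. The drawn structures also show that C9-N8 rises to a double bond. What leaves is the imine `C=NC`, and what remains is the aldehyde `C=C(C)C=O`. Written out whole, the step is `C=[C:1](C)[CH2:9][N:8](C)[CH:6]=O>>C[N:8]=[CH2:9].C=[C:1](C)[CH:6]=O`.

What does the saddle point look like? The reacting atoms C1, C9, N8 and C6 form a ring of four atoms there. The formyl carbon C6 passes from nitrogen to carbon across that ring, and the methylene carbon C9 stays with N8.

Where do the structures come from? The saddle point and the minima on both sides of it were optimised at B3LYP-D3(BJ)/def2-SVP in the gas phase. Every other level named below is a single point on those structures. Before any energy is quoted, the convention has to be fixed: what follows is electronic energy at B3LYP-D3(BJ)/def2-SVP in the gas phase wherever nothing else is named, with each barrier counted from the minimum at the reactant end of the path.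

How high is the barrier at the geometry's own level? The calculation finds a barrier in electronic energy above the minimum at the reactant end of the path at B3LYP-D3(BJ)/def2-SVP in the gas phase that comes to 95.5 kcal/mol. A barrier is always a barrier at some level, and the sceptic's next question is what the same structures yield elsewhere. With the dispersion term left out, the step has a barrier in electronic energy above the minimum at the reactant end of the path at B3LYP/def2-SVP//B3LYP-D3(BJ)/def2-SVP in the gas phase that comes to 96.5 kcal/mol. Next in the list comes a barrier in electronic energy above the minimum at the reactant end of the path at M06-2X/def2-TZVP//B3LYP-D3(BJ)/def2-SVP in the gas phase that comes to 98.5 kcal/mol. The fourth level brings a barrier in electronic energy above the minimum at the reactant end of the path at ωB97M-V/def2-TZVP//B3LYP-D3(BJ)/def2-SVP in the gas phase that comes to 98.5 kcal/mol.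

What does the step cost from one end of the path to the other? At the level of the geometry the answer is a reaction energy in electronic energy between the minima at the two ends of the path at B3LYP-D3(BJ)/def2-SVP in the gas phase that comes to 29.9 kcal/mol. Stripped of the dispersion term, the computed value is a reaction energy in electronic energy between the minima at the two ends of the path at B3LYP/def2-SVP//B3LYP-D3(BJ)/def2-SVP in the gas phase that comes to 28.7 kcal/mol. Then there is a reaction energy in electronic energy between the minima at the two ends of the path at M06-2X/def2-TZVP//B3LYP-D3(BJ)/def2-SVP in the gas phase that comes to 30.2 kcal/mol. The remaining entry is a reaction energy in electronic energy between the minima at the two ends of the path at ωB97M-V/def2-TZVP//B3LYP-D3(BJ)/def2-SVP in the gas phase that comes to 29.3 kcal/mol.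

How do the barriers stand against that of the geometry's own level? As for the dispersion term, at B3LYP-D3(BJ)/def2-SVP, in electronic energy, the D3(BJ) dispersion term moves the barrier, counted from the minimum at the reactant end of the path, by 0.9 kcal/mol, which counts as about the same. For the third level, going from B3LYP-D3(BJ)/def2-SVP to M06-2X/def2-TZVP//B3LYP-D3(BJ)/def2-SVP, in electronic energy in the gas phase, raises the barrier, counted from the minimum at the reactant end of the path, by 3.0 kcal/mol. For the fourth, going from B3LYP-D3(BJ)/def2-SVP to ωB97M-V/def2-TZVP//B3LYP-D3(BJ)/def2-SVP, in electronic energy in the gas phase, raises the barrier, counted from the minimum at the reactant end of the path, by 3.0 kcal/mol.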